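`FC(F)[C:3]#[N+:9][S-:5].CC[CH:8]=[C:7](C)C`

Bonds to make: C3-C8 and S5-C7, on this drawing: `FC(F)[C:3]#[N+:9][S-:5].CC[CH:8]=[C:7](C)C>>CC[C@@H:8]1[C:3](C(F)F)=[N:9][S:5][C:7]1(C)C`.

The step drawn here, read from left to right, is a 1,3-dipolar cycloaddition of a nitrile sulfide to an alkene.

Notes on the left side. The nitrile sulfide is `FC(F)[C:3]#[N+:9][S-:5]`: C3 is triply bonded to N9, N9 carries the formal plus charge, and S5, the terminal atom, carries the formal minus charge. The alkene is `CC[CH:8]=[C:7](C)C`, with its double bond between C8 and C7. The right side is one neutral molecule, `CC[C@@H:8]1[C:3](C(F)F)=[N:9][S:5][C:7]1(C)C`, with no formal charges left in the drawing. Its ring has five members: three carbons, one nitrogen and one sulfur. The new bond C3-C8 joins the carbon bearing the difluoromethyl group to the carbon bearing the ethyl group and one hydrogen. The new bond S5-C7 puts the sulfur on the carbon bearing two methyl groups. No atom leaves in this step, and no bond is lost outright. C3-N9 drops to a double bond, and C8-C7 drops to a single bond. C8 is drawn with a defined configuration in the product.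

One set of geometries, optimised at B3LYP-D3(BJ)/def2-SVP, serves both levels; each reaction energy is taken between the separate, relaxed molecules of the two sides; electronic energies in the gas phase are used throughout. This step's reaction energy is -53.3 kcal/mol at B3LYP-D3(BJ)/def2-SVP and -60.7 kcal/mol at ωB97M-V/def2-TZVP: a shift of -7.4 kcal/mol. Within the class, over 792 counted steps, the median shift is -7.6 kcal/mol, with eight of ten between -9.4 kcal/mol and -6.3 kcal/mol; this step is among those counted and lies inside that span. As to a further step of the class, take 7.6 kcal/mol off its reaction energy at B3LYP-D3(BJ)/def2-SVP to estimate the one at ωB97M-V/def2-TZVP; the margin is 1.8 kcal/mol, that span's farthest reach from its median; such a margin covers the move from one level to the other and says nothing of the error left at the second. Worked on this step, -53.3 kcal/mol less 7.6 kcal/mol makes -60.9 kcal/mol, where ωB97M-V/def2-TZVP gives -60.7 kcal/mol, 0.2 kcal/mol away, inside the margin.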